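Student: In `C=[C:1]([O:8]C)/[CH:2]=[CH:3]\C(C)C>>C=[C:1]=[CH:2][CH:3](C(C)C)[O:8]C`, C3-O8 has to be made and C1-O8 has to be broken; how far does the barrier of this step move between two kinds of calculation, and what do I allow for on a next step of its kind?

Tutor: Sorted by what happens to the bonds, this step stands with steps that start from one molecule, from two public data sets, recomputed alike, in which likewise a carbon-oxygen bond forms, a carbon-oxygen bond breaks, a carbon-carbon single bond becomes a double bond and a carbon-carbon double bond becomes a single bond. The sorting looks at the changing bonds and at which of them share an atom, at nothing beyond in the molecule; the members hold up to 10 non-hydrogen atoms.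

The reactant is an open-chain diene with a methoxy group on an inner carbon. C1 carries a methylene end through a double bond, and it also carries O8, the oxygen of that methoxy group. A single bond joins C1 to C2, and C2-C3 is a double bond with one hydrogen on each of its carbons. C3 also carries an isopropyl group, drawn cis to C1 across that double bond. In the step the methoxy group passes from C1 to C3: C3-O8 forms and C1-O8 breaks. C2-C3 drops to a single bond, and C1-C2 rises to a double bond. At the saddle point the reacting atoms C1, C2, C3 and O8 form a ring of four atoms. The product is an allene: C1 stands between two double bonds, one to the methylene carbon and one to C2, and C3 is a saturated carbon bearing a hydrogen, the isopropyl group and the methoxy oxygen.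

Geometries from B3LYP-D3(BJ)/def2-SVP; on them electronic energies in the gas phase, barriers from the minimum at the reactant end of the path. 79.7 kcal/mol at B3LYP-D3(BJ)/def2-SVP, 80.3 kcal/mol at ωB97M-V/def2-TZVP: this step's barrier moves by +0.6 kcal/mol between the two. For that change the class's median is +0.7 kcal/mol over 302 steps computed alike; eight of ten lie between -1.5 kcal/mol and +4.4 kcal/mol; this step lies inside that span. The class's median move, +0.7 kcal/mol, is smaller than the allowance, so it is the allowance that counts; what carries over to a next step computed alike is the barrier at B3LYP-D3(BJ)/def2-SVP plus the class's median, with an allowance of 3.7 kcal/mol, as an estimate of the barrier at ωB97M-V/def2-TZVP: of the steps counted, eight of ten or more bear that out. If nothing is added, this step's barrier at B3LYP-D3(BJ)/def2-SVP is 0.6 kcal/mol off the one at ωB97M-V/def2-TZVP; adding the median gives 80.4 kcal/mol and leaves 0.1 kcal/mol: within the allowance. This step is itself among the 302 steps counted.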